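Groups at the reacting atoms, as drawn: `O=c1o[cH:7][cH:4][cH:6][cH:3]1.COC[C:2](C)=[CH2:8]>>COC[C@@:2]1(C)[C@@H:7]2OC(=O)[C@@H:3]([CH:6]=[CH:4]2)[CH2:8]1`. As drawn, from left to right, this step is a Diels-Alder reaction of a 2-pyrone with an alkene. In `O=c1[cH:3][cH:6][cH:4][cH:7]o1`, C3 sits next to the lactone carbonyl carbon and carries one hydrogen, while C7 is bonded to the ring oxygen and also carries one hydrogen. C4 and C6 complete the chain between them, each with one hydrogen. In `[CH2:8]=[C:2](C)COC`, C8 is a plain methylene end, while C2 carries a methyl group and a methoxymethyl group and has no hydrogen. The pairing comes straight from the labels: C3-C8 forms and C7-C2 forms. C8-C2 drops to a single bond, C3-C6 and C4-C7 each drop to a single bond, and C6-C4 rises to a double bond. New in `COC[C@:2]1(C)[CH2:8][C@@H:3]2[CH:6]=[CH:4][C@H:7]1OC2=O` is a six-membered carbocycle, bridged across C3 and C7 by the lactone link. C2 now bears C7, C8, the methyl group and the methoxymethyl group; C7 bears C2, C4, the ring oxygen and one hydrogen; C3 bears C8, C6, the carbonyl carbon and one hydrogen. Electronic energies in the gas phase, barriers from the separated molecules; both levels on geometries from B3LYP-D3(BJ)/def2-SVP. +5.1 kcal/mol: by so much this step's barrier moves from B3LYP-D3(BJ)/def2-SVP, 14.5 kcal/mol, to B3LYP-D3(BJ)/def2-TZVP, 19.6 kcal/mol. That move has a median of +4.8 kcal/mol in its class (180 steps computed alike) and runs from +4.0 kcal/mol to +6.1 kcal/mol in eight of ten: this step lies inside that span. Take the barrier at B3LYP-D3(BJ)/def2-SVP of a next step computed alike and add the median of its class; the barrier at B3LYP-D3(BJ)/def2-TZVP should lie within 1.3 kcal/mol of that: the sum lay that near in eight of ten or more of the steps counted. Two distances for this step: 5.1 kcal/mol between its barriers at B3LYP-D3(BJ)/def2-SVP and at B3LYP-D3(BJ)/def2-TZVP as they stand, 0.3 kcal/mol once the median is added (19.3 kcal/mol): the latter is within the allowance. The 180 steps counted do not include this step.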